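`C/[N:7]=[N+:6](\C)[N-:1]C.c1cc([C:4]#[CH:3])co1`

Each of the three nitrogens N1, N6 and N7 of `C/[N:7]=[N+:6](\C)[N-:1]C` carries a methyl group, with the formal positive charge on N6 and the formal negative charge on N1. In `[CH:3]#[C:4]c1ccoc1`, C3 carries a hydrogen and C4 carries a furan ring. The reaction as drawn is `C/[N:7]=[N+:6](\C)[N-:1]C.c1cc([C:4]#[CH:3])co1>>C[N:7]1[N:6](C)[N:1](C)[C:4](c2ccoc2)=[CH:3]1`.

As drawn, from left to right, this step is a 1,3-dipolar cycloaddition of an azimine to an alkyne.

Which bonds change? N7-C3 and N1-C4 form, and a ring of five atoms closes. N7-N6 drops to a single bond, and C3-C4 drops to a double bond.

What might one look for from the structures alone? The forecaster reasoned that the three methyl groups should raise the highest occupied orbital of the azimine. It expected the azimine to react by donating into the empty π orbital of the alkyne. A terminal alkyne should be modestly activated. The forecaster expected a barrier below that of an azide and above that of the most reactive azomethine ylides.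

The forecaster reasoned that two strong nitrogen-carbon bonds should outweigh the lost alkyne π bond and the weak nitrogen-nitrogen π bond. It thought the lone pairs of the ring nitrogens would repel one another, and it judged that the instability of the azimine would push the energy further down. The step should be exothermic, yet short of what an azide and an alkyne should release.

How high is the climb? Energies are given in electronic energy at ωB97M-V/def2-TZVP//B3LYP-D3(BJ)/def2-SVP in the gas phase, unless something else is named, and a barrier is counted from the separated molecules. The calculation gives a 17.7 kcal/mol barrier in electronic energy above the separated molecules at ωB97M-V/def2-TZVP//B3LYP-D3(BJ)/def2-SVP in the gas phase. The blind forecast of 14.0 kcal/mol for the barrier in electronic energy above the separated molecules at ωB97M-V/def2-TZVP//B3LYP-D3(BJ)/def2-SVP in the gas phase was 3.7 kcal/mol too low.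

Where does the count begin? The two partners also form a minimum on approach, and this is a second starting point. The path shows a 24.1 kcal/mol barrier in electronic energy above the complex of the two partners at ωB97M-V/def2-TZVP//B3LYP-D3(BJ)/def2-SVP in the gas phase. Counted from the complex of the two partners the barrier in electronic energy at B3LYP-D3(BJ)/def2-SVP in the gas phase is 8.7 kcal/mol higher than counted from the separated molecules. Keep basis-set superposition in mind: with a double-zeta basis, partners that sit close use each other's basis functions, so the complex and the saddle point both come out a few kcal/mol too low relative to the separated molecules.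

What do other levels say on the same geometries? Keeping the structures of the saddle point and of the minima on both sides as B3LYP-D3(BJ)/def2-SVP gave them, the barrier in electronic energy above the separated molecules in the gas phase is 13.0 kcal/mol at B3LYP-D3(BJ)/def2-SVP, 12.1 kcal/mol at B3LYP-D3(BJ)/6-31G(d), 17.5 kcal/mol at B3LYP-D3(BJ)/def2-TZVP, 18.4 kcal/mol at ωB97X-D/6-311+G(d,p) and 17.7 kcal/mol at ωB97M-V/def2-TZVP.

Taken one at a time, the shifts come next. Set against B3LYP-D3(BJ)/def2-SVP, B3LYP-D3(BJ)/6-31G(d)//B3LYP-D3(BJ)/def2-SVP moves the barrier, counted from the separated molecules, by 0.9 kcal/mol, which counts as about the same, both in electronic energy in the gas phase. Set against B3LYP-D3(BJ)/def2-SVP, B3LYP-D3(BJ)/def2-TZVP//B3LYP-D3(BJ)/def2-SVP raises the barrier, counted from the separated molecules, by 4.6 kcal/mol, both in electronic energy in the gas phase. Set against B3LYP-D3(BJ)/def2-SVP, ωB97X-D/6-311+G(d,p)//B3LYP-D3(BJ)/def2-SVP raises the barrier, counted from the separated molecules, by 5.4 kcal/mol, both in electronic energy in the gas phase.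

What does a surrounding continuum do? Going from the gas phase to a conductor-like polarizable continuum model of acetonitrile at B3LYP-D3(BJ)/def2-SVP, in electronic energy, raises the barrier, counted from the separated molecules, by 3.8 kcal/mol; going from the gas phase to the SMD (solvation model based on density) continuum model of acetonitrile at B3LYP-D3(BJ)/def2-SVP, in electronic energy, raises the barrier, counted from the separated molecules, by 3.1 kcal/mol. Going from the gas phase to a conductor-like polarizable continuum model of toluene at B3LYP-D3(BJ)/def2-SVP, in electronic energy, raises the barrier, counted from the separated molecules, by 2.1 kcal/mol; going from the gas phase to the SMD (solvation model based on density) continuum model of toluene at B3LYP-D3(BJ)/def2-SVP, in electronic energy, raises the barrier, counted from the separated molecules, by 1.2 kcal/mol.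

Where does the step lead? The step has a -41.5 kcal/mol reaction energy in electronic energy between the minima at the two ends of the path at ωB97M-V/def2-TZVP//B3LYP-D3(BJ)/def2-SVP in the gas phase. It also shows a -40.0 kcal/mol reaction energy in electronic energy between the minima at the two ends of the path at B3LYP-D3(BJ)/def2-SVP in the gas phase. The calculation adds a -54.5 kcal/mol reaction energy in electronic energy between the separate, relaxed molecules of the two sides at ωB97M-V/def2-TZVP//B3LYP-D3(BJ)/def2-SVP in the gas phase. The blind forecast of -40.0 kcal/mol for the reaction energy in electronic energy between the separate, relaxed molecules of the two sides at ωB97M-V/def2-TZVP//B3LYP-D3(BJ)/def2-SVP in the gas phase was 14.5 kcal/mol too high.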